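What is the barrier when this nitrile sulfide meets propene, and what does that one number mean?

Let us read the drawing together: `Clc1ccc([C:1]#[N+:5][S-:8])cc1.C[CH:3]=[CH2:9]>>C[C@@H:3]1[S:8][N:5]=[C:1](c2ccc(Cl)cc2)[CH2:9]1`. On the left, C1 carries the para-chlorophenyl ring and is triply bonded to N5, which bears a formal positive charge. S8 is bonded to N5 and bears the formal negative charge. In propene, C3 carries the methyl group and C9 is the methylene end. Two bonds form, C1-C9 and S8-C3, while C1-N5 drops to a double bond and C9-C3 drops to a single bond. The product is a five-membered ring.

As drawn, from left to right, this step is a 1,3-dipolar cycloaddition of a nitrile sulfide to an alkene.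

From these structures the forecaster reasoned that the nitrogen-sulfur link was fragile. It thought that the dipole would bend easily into the shape needed at the transition state. It expected the barrier to be lower than for the matching oxygen or nitrogen dipoles. The methyl group on C3 should add some resistance at the sulfur end. For the overall energy, the forecaster reasoned that two pi bonds would be traded for two new sigma bonds. It judged the carbon-sulfur bond to be a bond of no special strength, but it thought the dipole unstable enough for a net release of energy.

Now for the numbers, and first the convention behind them: energies are given in electronic energy at ωB97M-V/def2-TZVP//B3LYP-D3(BJ)/def2-SVP in the gas phase, unless something else is named, and a barrier is counted from the separated molecules. The saddle point of this step stands at a 9.3 kcal/mol barrier in electronic energy above the separated molecules at ωB97M-V/def2-TZVP//B3LYP-D3(BJ)/def2-SVP in the gas phase. The blind forecast of 9.0 kcal/mol for the barrier in electronic energy above the separated molecules at ωB97M-V/def2-TZVP//B3LYP-D3(BJ)/def2-SVP in the gas phase lies 0.3 kcal/mol under the calculated value and counts as a hit.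

The same saddle point also has a 14.3 kcal/mol barrier in electronic energy above the complex of the two partners at ωB97M-V/def2-TZVP//B3LYP-D3(BJ)/def2-SVP in the gas phase. How far apart do the two zeros lie? Counted from the complex of the two partners the barrier in electronic energy at B3LYP-D3(BJ)/def2-SVP in the gas phase is 6.5 kcal/mol higher than counted from the separated molecules. The depth of the complex is no sharp number here: in a double-zeta basis close partners borrow each other's basis functions, and that lowers both the complex and the transition state by a few kcal/mol against the separated molecules.

Next, hold the structures still and change only the method. Keeping the structures of the saddle point and of the minima on both sides as B3LYP-D3(BJ)/def2-SVP gave them, the barrier in electronic energy above the separated molecules in the gas phase is 4.7 kcal/mol at B3LYP-D3(BJ)/def2-SVP, 9.3 kcal/mol at M06-2X/6-311+G(d,p), 4.2 kcal/mol at PBE0-D3(BJ)/def2-SVP and 9.3 kcal/mol at ωB97M-V/def2-TZVP. Take the shifts one at a time. In electronic energy in the gas phase, the change from B3LYP-D3(BJ)/def2-SVP to M06-2X/6-311+G(d,p)//B3LYP-D3(BJ)/def2-SVP raises the barrier, counted from the separated molecules, by 4.6 kcal/mol. Next, in electronic energy in the gas phase, the change from B3LYP-D3(BJ)/def2-SVP to PBE0-D3(BJ)/def2-SVP//B3LYP-D3(BJ)/def2-SVP moves the barrier, counted from the separated molecules, by 0.6 kcal/mol, which counts as about the same.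

Last comes the surrounding medium, with two solvents and two continuum models of each. Going from the gas phase to a conductor-like polarizable continuum model of acetonitrile at B3LYP-D3(BJ)/def2-SVP, in electronic energy, raises the barrier, counted from the separated molecules, by 2.3 kcal/mol, and going from the gas phase to the SMD (solvation model based on density) continuum model of acetonitrile at B3LYP-D3(BJ)/def2-SVP, in electronic energy, raises the barrier, counted from the separated molecules, by 2.4 kcal/mol. Turning to the second solvent, going from the gas phase to a conductor-like polarizable continuum model of toluene at B3LYP-D3(BJ)/def2-SVP, in electronic energy, raises the barrier, counted from the separated molecules, by 1.2 kcal/mol, and going from the gas phase to the SMD (solvation model based on density) continuum model of toluene at B3LYP-D3(BJ)/def2-SVP, in electronic energy, raises the barrier, counted from the separated molecules, by 1.9 kcal/mol.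

Now to where the step leads. The path ends on a -48.3 kcal/mol reaction energy in electronic energy between the minima at the two ends of the path at ωB97M-V/def2-TZVP//B3LYP-D3(BJ)/def2-SVP in the gas phase. It also carries a -39.1 kcal/mol reaction energy in electronic energy between the minima at the two ends of the path at B3LYP-D3(BJ)/def2-SVP in the gas phase. The two sides show a -53.4 kcal/mol reaction energy in electronic energy between the separate, relaxed molecules of the two sides at ωB97M-V/def2-TZVP//B3LYP-D3(BJ)/def2-SVP in the gas phase. The blind forecast of -50.0 kcal/mol for the reaction energy in electronic energy between the separate, relaxed molecules of the two sides at ωB97M-V/def2-TZVP//B3LYP-D3(BJ)/def2-SVP in the gas phase lies 3.4 kcal/mol over the calculated value.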